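Which bonds change in this step, and how far is its barrier corrected?

Read the drawing, `[H]/[N:8]=[C:4](/[C:5](N)=[N:2]/N)[NH:6]O>>N[N:2]([C:5](N)=[C:4]=[NH:8])[NH:6]O`: C4 carries a hydroxyamino group through N6 and a double bond to N8, which bears one hydrogen, while its neighbour C5 carries an amino group and a double bond to N2, which bears an amino group of its own. What changes in this step is this: a nitrogen-nitrogen bond forms, a carbon-nitrogen bond breaks, a carbon-carbon single bond becomes a double bond and a carbon-nitrogen double bond becomes a single bond; the class of this step holds steps that start from one molecule, taken from a public data set and computed anew, that share one pattern of such changes with it. Of a structure only the changing bonds, and which of them have an atom in common, decide on membership; 9 non-hydrogen atoms is the largest member's size.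

Reactant and product are isomers, and each is an open chain as drawn. In the reactant, the two carbons C4 and C5 form the backbone, and the two carbon-nitrogen double bonds flank the single bond between them. N6 carries one hydrogen and the hydroxyl oxygen, and it passes from C4 to N2, across C5. The N6-N2 bond forms and the N6-C4 bond breaks in the same step. C4-C5 rises to a double bond, and C5-N2 drops to a single bond. At the saddle point, N2, C5, C4 and N6 form a four-membered ring, with N8 outside it. New in the product is a chain of three nitrogens: N2 now bears its amino group, C5 and N6, and C4 now bears just two neighbours, with double bonds to C5 and N8.

Measured from the minimum at the reactant end of the path, the two barriers share one level, B3LYP-D3(BJ)/def2-SVP in the gas phase, which also gave geometries and harmonic frequencies; in this class one molecule passes through the saddle point. No vibration is ever at rest; what all of them keep at absolute zero is the zero-point energy, and its change enters the barrier. This step's barrier is 91.0 kcal/mol in electronic energy and 88.3 kcal/mol with zero-point energy: a correction of -2.7 kcal/mol. Counted over 56 of the class's steps, the correction has a median of -2.1 kcal/mol; the middle four fifths reach from -2.8 kcal/mol to -1.5 kcal/mol; the step told here lies inside that range. To estimate a further step of this class, take 2.1 kcal/mol off its electronic barrier and expect to be within 0.7 kcal/mol, as for at least four in five counted steps. Applied here the rule yields 88.9 kcal/mol, the calculation 88.3 kcal/mol; that leaves 0.6 kcal/mol, which is inside the margin.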